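The groups on the reacting atoms can be read straight off the drawing, `O=[N+]([O-])c1cccc(-[c:5]2[n:6][n:9][cH:10][n:11][n:3]2)c1.C[C:1]#[CH:7]>>C[C:1]1=[CH:7][C@@H:10]2[N:9]=[N:6][C@@:5]1(c1cccc([N+](=O)[O-])c1)[N:3]=[N:11]2`: C5 carries a nitrophenyl ring, C10 carries a hydrogen, C1 carries a methyl group and C7 carries a hydrogen. In the ring, C5 and C10 are linked through N6-N9 on one side and through N3-N11 on the other.

As drawn, from left to right, this step is a Diels-Alder reaction of an azine with an alkyne.

Partner A is `O=[N+]([O-])c1cccc(-[c:5]2[n:6][n:9][cH:10][n:11][n:3]2)c1`, which bears N3, C5, N6, N9, C10 and N11, and partner B is `[CH:7]#[C:1]C`, which bears C1 and C7.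

Two bonds form, C5-C1 and C10-C7, and C1-C7 drops to a double bond. In the product, N3-N11 and N6-N9 are drawn as double bonds, while C5-N3, C5-N6, N11-C10 and N9-C10 are drawn as single bonds.

What would a chemist looking at this drawing say? The forecaster reasoned that an alkyne would be a poorer partner than an alkene. It expected a lower filled orbital and a larger change of shape to keep the barrier from being small. The forecaster thought the methyl group would push electron density toward C7, and it reasoned that C7 would be the more nucleophilic end. It also reasoned that conjugation with the aryl ring would dilute the empty orbital at C5. C10-C7 would then pair the better-matched ends, while C5-C1 would join the two substituted carbons and should be the poorer match. From the structures one would expect C10-C7 to be shorter at the transition state and further along, and C5-C1 should trail it. The forecaster also guessed a distance for each forming bond.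

Now the saddle point itself. The calculation locates it with a single imaginary frequency of 486i cm-1, and the optimised structure has C5-C1 at 2.44 Å and C10-C7 at 2.00 Å at the transition state. The forecast of 2.42 Å for C5-C1 was 0.02 Å too short, which counts as a hit. At the other end of the ring, the forecast of 2.15 Å for C10-C7 was 0.15 Å too long, which counts as a hit.

How far has each bond come? Here by bond order is meant the Wiberg bond order in the IAO basis, by charge the IAO charge, at B3LYP-D3(BJ)/def2-SVP. In the new bonds, the bond order of C5-C1 at the transition state, 0.22, is smaller than that of C10-C7, 0.42. C5-C1 has covered 22% of the way to its product bond order at the transition state, and C10-C7 has covered 40% of the way to its product bond order. Along the path C5-C1 lags behind C10-C7. The blind forecast that C10-C7 would be further along than C5-C1 at the transition state holds: at the transition state, C5-C1 is less advanced than C10-C7. The bond between the alkyne carbons shows a bond order of 2.44 for C1-C7 at the transition state. The two forming bonds have made 31% of their change in bond order on average, and the saddle point is early. Along the path the bonds change in one stage.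

How high is the climb? For the energies, here the level is ωB97M-V/def2-TZVP//B3LYP-D3(BJ)/def2-SVP in the gas phase, energies are told in free energy (harmonic, 1 M) and a barrier is measured from the complex of the two partners, save where something else is named. The calculation comes to a barrier of 26.6 kcal/mol at ωB97M-V/def2-TZVP//B3LYP-D3(BJ)/def2-SVP in the gas phase, in free energy (harmonic, 1 M), above the complex of the two partners. The blind forecast of 23.0 kcal/mol for the barrier in free energy (harmonic, 1 M) above the complex of the two partners at ωB97M-V/def2-TZVP//B3LYP-D3(BJ)/def2-SVP in the gas phase was 3.6 kcal/mol too low.

Which pair of orbitals sits closest in energy? In the computed partners, the gap from the HOMO of partner B to the LUMO of partner A at B3LYP-D3(BJ)/def2-SVP, 3.9 eV, is smaller than the gap from the HOMO of partner A to the LUMO of partner B at B3LYP-D3(BJ)/def2-SVP, 8.1 eV.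

And what does it cost to bend each partner into shape? In this accounting, the electronic distortion energy of partner A at B3LYP-D3(BJ)/def2-SVP in the gas phase, 18.4 kcal/mol, is larger than that of partner B, 11.8 kcal/mol. The 18.4 kcal/mol of electronic energy to distort partner A, the 11.8 kcal/mol of electronic energy to distort partner B and the electronic interaction energy of -17.5 kcal/mol between them add up to the barrier of 12.7 kcal/mol in electronic energy above the separated molecules at B3LYP-D3(BJ)/def2-SVP in the gas phase.

Back in free energy, the step ends with a reaction energy of -25.4 kcal/mol at ωB97M-V/def2-TZVP//B3LYP-D3(BJ)/def2-SVP in the gas phase, in free energy (harmonic, 1 M), between the minima at the two ends of the path.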